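`C[C:9]1=[CH:7][CH:4]=[CH:5]CC1.O=[N+]([O-])[C:1]#[C:2]C(F)(F)F>>C[C@:9]12CC[C@H:5]([CH:4]=[CH:7]1)[C:1]([N+](=O)[O-])=[C:2]2C(F)(F)F`

`N#C[C:9]1=[CH:7][CH:4]=[CH:5]CC1.O=[N+]([O-])[C:1]#[C:2]C(F)(F)F>>N#C[C@@:9]12CC[C@@H:5]([CH:4]=[CH:7]1)[C:1]([N+](=O)[O-])=[C:2]2C(F)(F)F`

One class holds both reactions shown: taken from left to right as drawn, either one is a Diels-Alder reaction with an alkyne as the dienophile.

The single change between the two structures is the group on C9: the methyl member has a methyl group there, the cyano member a cyano group. On the left-hand side of each reaction stand two molecules. One is a six-membered carbon ring with the double bonds C9-C7 and C4-C5, linked by the single bond C7-C4; two methylene groups close the ring from C5 back to C9. The other is an alkyne, with a triple bond between C1 and C2, a nitro group on C1 and a trifluoromethyl group on C2. On the right-hand side of each reaction stands one bicyclic molecule with C9 and C5 as its bridgeheads. Three bridges of two carbons each run between them: C7-C4, C2-C1 and the two methylene groups. The right-hand side has two single bonds that the left-hand side lacks, C9-C2 and C5-C1, in both members alike. No link between two atoms is gone, but C9-C7 drops to a single bond, C4-C5 drops to a single bond, C7-C4 rises to a double bond, and C2-C1 is a double bond on the right-hand side where it was triple on the left. The changed group sits directly on C9, an atom whose bonds change. On the left-hand side it stands on one end of the C9-C7 double bond; on the right-hand side it stands on the bridgehead C9, one bond from C2.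

The four numbers rest on the structures optimised at B3LYP-D3(BJ)/def2-SVP; both reaction energies are defined alike: the difference between the separate, relaxed molecules of the two sides, with the left-hand side subtracted; which member has the lower, that is the more negative, reaction energy is said only for differences above 1.0 kcal/mol; neither the kind of energy nor the medium changes: each number is an electronic reaction energy in the gas phase. The methyl member's reaction energy at B3LYP-D3(BJ)/def2-SVP amounts to -71.6 kcal/mol, the cyano member's to -63.8 kcal/mol, so that the methyl member lies 7.8 kcal/mol lower. For the reaction energy at ωB97M-V/def2-TZVP the calculation returns -72.8 kcal/mol for the methyl member and -66.4 kcal/mol for the cyano member: a difference of 6.4 kcal/mol, and the methyl member lies lower. Subtracting the methyl member's reaction energy from the cyano member's gives the energy of a formal exchange: the cyano member's reaction forwards, the methyl member's backwards. The step from B3LYP-D3(BJ)/def2-SVP to ωB97M-V/def2-TZVP changes the reaction energy of the methyl member by -1.2 kcal/mol and that of the cyano member by -2.6 kcal/mol; with its sign, the difference is +7.8 kcal/mol before and +6.4 kcal/mol after the change, 1.4 kcal/mol apart. Within the class (112 counted pairs from 157 reactions), 0.5 kcal/mol is the median size of a difference's change, 2.5 kcal/mol that of a reaction energy's shift; in eight pairs out of ten the change is 1.4 kcal/mol or less; 92 pairs can be ranked at B3LYP-D3(BJ)/def2-SVP, and at ωB97M-V/def2-TZVP the ranking is unchanged in 81, reversed in none and lost, as too close, in 11; this pair is one of the pairs counted for the class. Looking ahead to the next pair of this class, the difference at B3LYP-D3(BJ)/def2-SVP serves as the estimate at ωB97M-V/def2-TZVP, to within 1.4 kcal/mol eight times out of ten; in 81 of the 92 ranked pairs the lower member stays the same; one reaction energy alone shifts by 2.5 kcal/mol in the median, at least double the 0.5 kcal/mol of a difference; whether either level is right in itself, these counts do not say. This pair's own difference changes by 1.4 kcal/mol between the two settings, within the rule's 1.4 kcal/mol; the ranking is the same both times: the methyl member lies lower at B3LYP-D3(BJ)/def2-SVP and at ωB97M-V/def2-TZVP.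

How often such an estimate holds was counted on some computed cases of the class; for further cases it may hold less often.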